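`C[N:2]=[N+:4]=[N-:6].CCCC[C:7]#[CH:5]`

Five atoms make up the ring in which the bonds change: N2, N4 and N6 of the azide, C5 and C7 of the alkyne. As drawn, the reaction is `C[N:2]=[N+:4]=[N-:6].CCCC[C:7]#[CH:5]>>CCCC[c:7]1[n:2](C)[n:4][n:6][cH:5]1`.

As drawn, from left to right, this step is a 1,3-dipolar cycloaddition of an azide to an alkyne.

On the left stand two separate molecules. In `C[N:2]=[N+:4]=[N-:6]`, N2 carries the methyl group and is joined by a double bond to N4, which bears a formal positive charge. A second double bond joins N4 to N6, which bears a formal negative charge. N2 and N6 are the two ends of the chain. In `[CH:5]#[C:7]CCCC`, a triple bond joins C7 and C5: C7 carries the butyl chain and C5 carries the hydrogen. On the right stands `CCCC[c:7]1[cH:5][n:6][n:4][n:2]1C`, one five-membered ring of three nitrogens and two carbons. Two bonds form: N2-C7 and N6-C5. Read around the ring, the atoms run N2, N4, N6, C5, C7, and the ring closes from C7 back to N2. In the drawn ring, N2 is bonded to the methyl carbon, to N4 and to C7, while N6 is bonded to N4 and C5. The methyl group and the butyl chain stand on neighbouring ring atoms, and the hydrogen stays on C5.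

What the drawing leaves open is the energy along the way and the progress of the bonds. What follows is electronic energy at B3LYP-D3(BJ)/def2-SVP in the gas phase, with each barrier counted from the complex of the two partners, wherever nothing else is named. Bond orders are Wiberg bond orders in the IAO basis.

The atom pairs to watch are N2 with C7 and N6 with C5. How far apart are they, and what is the energy, at a point near the start of the stretch? The point at 2% of the stretch of the path in which the bonds change has an electronic energy at B3LYP-D3(BJ)/def2-SVP in the gas phase of 13.9 kcal/mol above the complex of the two partners, with 2.48 Å for N2-C7 (bond order 0.07), 2.51 Å for N6-C5 (0.07).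

Where does the transition state lie? 30% of the stretch of the path in which the bonds change lies before the transition state.

How far have N2-C7 and N6-C5 come at that transition state? The two forming bonds have made 22% of their change in bond order at the transition state, on average: by that measure (under 40% early, over 60% late) it is early; where it lies on the way, in per cent of the stretch, is another measure.

How high is the transition state? The climb comes out as a barrier of 20.4 kcal/mol above the complex of the two partners, in electronic energy at B3LYP-D3(BJ)/def2-SVP in the gas phase. Beside it stands a barrier of 24.8 kcal/mol above the complex of the two partners, in electronic energy at ωB97M-V/def2-TZVP//B3LYP-D3(BJ)/def2-SVP in the gas phase.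

Along the path the bonds change in one stage. Look again at N2-C7 and N6-C5: the point at 50% of the stretch of the path in which the bonds change has an electronic energy at B3LYP-D3(BJ)/def2-SVP in the gas phase of 13.6 kcal/mol above the complex of the two partners, with 2.04 Å for N2-C7 (bond order 0.51), 1.88 Å for N6-C5 (0.64). The path goes on beyond the point at 50% of that stretch: the energy there is still 82.2 kcal/mol above the minimum at the product end of the path. For the whole step the calculation has a reaction energy of -68.6 kcal/mol between the minima at the two ends of the path, in electronic energy at B3LYP-D3(BJ)/def2-SVP in the gas phase.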